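`[n:2]1c(-c2cc(OC)c(OC)c(OC)c2)c(=O)[nH][c:1]([c:6]1-[c:5]1[cH:3][nH]c2[c:7]1[cH:4]ccc2)C`

The part that moves is the single bond C5-C6 of `[n:2]1c(-c2cc(OC)c(OC)c(OC)c2)c(=O)[nH][c:1]([c:6]1-[c:5]1[cH:3][nH]c2[c:7]1[cH:4]ccc2)C`, compound P, which links the five-membered ring of a fused bicyclic unit, a benzene ring sharing an edge with a nitrogen-containing ring, to a six-membered ring carrying two ring nitrogens and a carbonyl group; that six-membered ring also bears a phenyl group with three methoxy groups. In `[n:12]1(-[c:11]2[c:9](C)ccc[cH:8]2)[c:14]2[NH:10]C([C@H](C)S[C@@H](c2c[n:13]1)c1ccc(cc1)Oc1ccccc1)=O`, compound Q, the moving bond is N12-C11: N12 lies in a five-membered ring with two adjacent nitrogens, C11 lies in a benzene ring, and the five-membered ring is fused to a seven-membered ring containing sulfur and an amide, with a phenoxyphenyl group on one carbon beside sulfur. In `Cc1[n:17][c:16]2n(c(N(CC)CC)n1)n[c:18](C)[c:19]2-[c:21]1[c:22](Br)cc(OC)c([cH:23]1)OC`, compound R, the moving bond is C19-C21: C19 lies in the five-membered ring of a fused bicyclic unit whose six-membered ring carries a diethylamino group, and C21 lies in a benzene ring with two methoxy groups. Each shows the passage of two linked aromatic rings through one plane. How do the three barriers rank? The origin of energies and coordinates is a neural network potential named OrbMol v2. Each case is now read at its axis, atom by atom. Around C5-C6 of compound P, C7 belongs to a fused ring, C3 bears a hydrogen, C1 bears a methyl group and N2 is bare. At the transition state C7 of compound P faces N2 and C3 faces C1. At the saddle point the angle between the two ring planes of compound P comes to 8°; it is about 35° before the turn and about 35° after the turn. On the edge where C7 of compound P faces N2, the closest contact at the saddle point is H4···N2 at 2.42 Å. The second ring pair is read in the same way. Of the four atoms beside the axis of compound Q, N13 is bare, C14 belongs to a fused ring, C8 bears a hydrogen and C9 bears a methyl group. At the transition state C14 of compound Q faces C8 and N13 faces C9. The angle between the two ring planes of compound Q goes from about 60° before the turn to 4° in the transition structure and to about 60° after the turn. On the edge where C14 of compound Q faces C8, the closest contact at the transition state is H10···H8 at 2.07 Å. The third ring pair follows. Around C19-C21 of compound R, C18 bears a methyl group, C16 belongs to a fused ring, C23 bears a hydrogen and C22 bears a bromine. In the flat form of compound R C16 lines up with C23, and C18 with C22. The angle between the two ring planes of compound R is about 60° before the turn, 0° in the transition structure and about 60° after the turn. On the edge where C16 of compound R faces C23, the closest contact at the transition state is N17···H23 at 1.94 Å. With the geometry read, the energies come next. The zero is the starting form, in gas-phase electronic energy. The calculation returns a barrier of 2.6 kcal/mol for compound P and a saddle point 7.9 kcal/mol above the start for compound Q. The third case has a barrier of 13.9 kcal/mol for compound R. A single starting conformer stands behind each barrier. The end minus the start of compound P comes to 0.0 kcal/mol, and the two count as level. The end minus the start of compound Q is 0.2 kcal/mol, too little to call one the lower. End minus start of compound R comes to 0.1 kcal/mol, and the two count as level. The barriers rise in the order compound P, compound Q, compound R. That order is the answer to the question. The molecules differ in more than the groups beside the axis. Two further remarks concern the path and the method. Each molecule has one located transition state here, and more may exist. The energies all come from the same calculation. The potential approximates ωB97M-V in def2-TZVPD.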